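Which bonds have to be made and broken in `Clc1ccccc1[C:1]1(c2ccccc2Cl)[N:2]=[N:8][CH2:7][S:9]1>>Clc1ccccc1[C-:1](c1ccccc1Cl)[S+:9]=[CH2:7].[N:2]#[N:8]`?

As drawn, from left to right, this step is a loss of dinitrogen from a 2,5-dihydro-1,3,4-thiadiazole to a reactive thiocarbonyl ylide, which goes on to a thiirane in the Barton-Kellogg olefination.

Two bonds break, C7-N8 and N2-C1. No pair of atoms that starts apart is joined, and no bond has to be made between new partners.

What does the reactant look like around those bonds? It is a ring of five atoms, running C1, N2, N8, C7, S9, with S9 bonded back to C1. N2 and N8 share a double bond, the one multiple bond of the ring. No atom carries a formal charge.

What sits at the two ring carbons? C1 bears two chlorophenyl groups and no hydrogen, each group with its chlorine on the ring carbon next to the one attached to C1. C7 is a methylene carbon with two hydrogens, bonded to N8 on one side and S9 on the other.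

What becomes of the nitrogen atoms? N2 and N8 end as one neutral molecule with no bond to carbon, and N8-N2 rises to a triple bond.

What remains of the ring? An open chain of three atoms, C1, S9 and C7, with S9 in the middle. C7-S9 rises to a double bond. S9 carries a formal positive charge and C1 a formal negative charge.

Each barrier stands above the reactant at its lowest located minimum; the level is B3LYP-D3(BJ)/def2-SVP throughout, and the kind of energy is electronic; no structure was relaxed in a solvent model: each such model acts on the gas-phase geometries as they are. In a conductor-like polarizable continuum model of acetonitrile this step's barrier is 20.9 kcal/mol; in the SMD (solvation model based on density) continuum model of acetonitrile it is 21.7 kcal/mol, a shift of +0.8 kcal/mol with the change of model. Taking the 33 counted steps of the class together, the median shift of the barrier is +0.9 kcal/mol; eight of ten lie between +0.4 kcal/mol and +1.2 kcal/mol; this step belongs to those counted and lies within that span. Turning to a further step of this class, its barrier in the conductor-like model of acetonitrile plus 0.9 kcal/mol stands for the one in the SMD model of acetonitrile, the margin being 0.5 kcal/mol (so far does the span reach from its median); the margin tells how well the one model's barrier can stand in for the other's, nothing on either model's accuracy; more than half of the median shift is margin here (0.5 kcal/mol of 0.9 kcal/mol): the direction carries to a further step, the size much less so. Worked through for this step, 20.9 kcal/mol plus 0.9 kcal/mol equals 21.8 kcal/mol; the barrier computed in the SMD model of acetonitrile is 21.7 kcal/mol; the two lie 0.1 kcal/mol apart, inside the margin; without the 0.9 kcal/mol of the rule the gap is 0.8 kcal/mol.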